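`C1CC1[C:1]#[N+:7][O-:3].C1CC[C:8](=[S:6])C1`

I start with the ring in which the bonds change: five atoms, C1, N7, O3, C8 and S6. The reaction as drawn is `C1CC1[C:1]#[N+:7][O-:3].C1CC[C:8](=[S:6])C1>>C1CC[C:8]2(C1)[O:3][N:7]=[C:1](C1CC1)[S:6]2`. The step drawn here, read from left to right, is a 1,3-dipolar cycloaddition of a nitrile oxide to a thiocarbonyl group. Partner A is `[O-:3][N+:7]#[C:1]C1CC1`, which bears C1, O3 and N7, and partner B is `[S:6]=[C:8]1CCCC1`, which bears S6 and C8.

I read the drawing. C1 carries a cyclopropyl ring and is triply bonded to N7, which holds O3. C8 belongs to a five-membered carbon ring and is doubly bonded to S6. Two bonds form: C1-S6 and O3-C8. On the product side C1-N7 is a double bond, S6-C8 is a single bond, and C8 stands in both rings, the carbon ring and the new ring. O3-N7 is drawn single on both sides.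

My questions are plain. How long are the two new contacts at the saddle point? Has one of them come further than the other? Where does the saddle point lie between the two ends? Which partner gives electrons? How high is the climb, and where does the step end?

I take the geometry now. The optimised structure has C1-S6 at 2.44 Å and O3-C8 at 2.28 Å at the transition state. Before I grade those contacts, I fix my terms: charges are IAO charges and bond orders are Wiberg bond orders in the IAO basis, at B3LYP-D3(BJ)/def2-SVP. The two contacts carry a C1-S6 bond order of 0.29 at the transition state and an O3-C8 bond order of 0.24. C1-S6 has covered 28% of the way to its product bond order, and O3-C8 has covered 26% of the way to its product bond order. At the transition state, C1-S6 and O3-C8 are about equally far along.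

I check the old bonds too. The structure has a C1-N7 bond order of 2.15 at the transition state, an S6-C8 bond order of 1.56 and an O3-N7 bond order of 1.36. On position, the saddle point is early. As for the path, the path has a single stage.

Next, electrons. I compare the two partners at the saddle point: partner A has given up 0.03 e of charge at the transition state, and partner B has taken up 0.03 e of charge at the transition state. I compare their orbitals as well: the gap from the HOMO of partner A to the LUMO of partner B at B3LYP-D3(BJ)/def2-SVP, 4.7 eV, is smaller than the gap from the HOMO of partner B to the LUMO of partner A at B3LYP-D3(BJ)/def2-SVP, 6.1 eV.

Now the height. Unless something else is named, an energy here is an electronic energy with zero-point energy at M06-2X/def2-TZVP on geometries from B3LYP-D3(BJ)/def2-SVP in the gas phase and a barrier is counted from the separated molecules. The climb comes out as a 6.2 kcal/mol barrier in electronic energy with zero-point energy above the separated molecules at M06-2X/def2-TZVP//B3LYP-D3(BJ)/def2-SVP in the gas phase. I finish at the product: the step ends with a -40.5 kcal/mol reaction energy in electronic energy with zero-point energy between the separate, relaxed molecules of the two sides at M06-2X/def2-TZVP//B3LYP-D3(BJ)/def2-SVP in the gas phase.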